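`C[C@:7]12C[C@H](Sc3ccccc3)[C@H:1]([N:2]=[N:4]1)[N:5]=[N:6]2`

On the bridgehead C7 of the bicyclic reactant sits a methyl group, and next to C7 stands a methylene carbon. The other bridgehead, C1, carries a hydrogen, and its carbon neighbour carries the phenylthio group. Two azo bridges also span C1 and C7: N2 and N4 make up one, N5 and N6 the other. The step as drawn is `C[C@:7]12C[C@H](Sc3ccccc3)[C@H:1]([N:2]=[N:4]1)[N:5]=[N:6]2>>C[C:7]1=[N:4][N:2]=[CH:1][C@@H](Sc2ccccc2)C1.[N:5]#[N:6]`. As drawn, from left to right, this step is a retro-Diels-Alder loss of dinitrogen from the bicyclic adduct of an azine and an alkene.

C7-N6 and N5-C1 break, and N5 and N6 leave as dinitrogen. C7-N4 and C1-N2 each rise to a double bond, N5-N6 rises to a triple bond, and N2-N4 drops to a single bond.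

From these structures one would expect one bridge to leave while the other reorganises. The forecaster reasoned that the electrons would be relayed smoothly through the remaining bridge. It expected a moderate barrier from that relay. The forecaster judged the step to be strongly downhill, so it expected an early transition state. The forecaster argued that the methyl-bearing C7 would stabilise developing radical or cationic character better than C1, so C7-N6 should lengthen ahead of N5-C1. No intermediate should appear, and the path should run in one stage.

The path can now be followed from its reactant end. What follows is electronic energy at B3LYP-D3(BJ)/def2-SVP in the gas phase wherever nothing else is named, with each barrier counted from the minimum at the reactant end of the path. For the bonds, the bond orders are of Wiberg's kind, in the IAO basis.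

Look at C7-N6 and N5-C1 on the climb. 24% into the stretch of the path in which the bonds change, the electronic energy at B3LYP-D3(BJ)/def2-SVP in the gas phase stands at 8.1 kcal/mol above the minimum at the reactant end of the path; C7-N6 is 1.76 Å long (bond order 0.63), N5-C1 is 1.75 Å long (0.64).

How high is the saddle point? The calculation gives a barrier of 8.4 kcal/mol in electronic energy above the minimum at the reactant end of the path at B3LYP-D3(BJ)/def2-SVP in the gas phase, and next to it a barrier of 11.3 kcal/mol in electronic energy above the minimum at the reactant end of the path at ωB97M-V/def2-TZVP//B3LYP-D3(BJ)/def2-SVP in the gas phase. The blind forecast of 24.0 kcal/mol for the barrier in electronic energy above the minimum at the reactant end of the path at B3LYP-D3(BJ)/def2-SVP in the gas phase was 15.6 kcal/mol too high.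

Where on the path does the transition state lie? The transition state lies at 29% of the stretch of the path in which the bonds change. The blind forecast that the transition state would be early does not hold: judged by how far the bond changes have come, the transition state is central.

Do C7-N6 and N5-C1 change one after the other, or together? The forecast that C7-N6 would change before N5-C1 along the path does not hold: along the path C7-N6 and N5-C1 change together. C7-N6 and N5-C1 are about equally far along at the transition state. As for the shape of the path, the blind forecast that the path would run in one stage holds: along the path the bonds change in one stage.

Beyond the saddle point, the bonds to watch are again C7-N6 and N5-C1. 49% into the stretch of the path in which the bonds change, the electronic energy at B3LYP-D3(BJ)/def2-SVP in the gas phase stands at 1.8 kcal/mol above the minimum at the reactant end of the path; C7-N6 is 2.01 Å long (bond order 0.29), N5-C1 is 2.00 Å long (0.30). At 49% of that stretch the path is not yet at its end: the energy there lies 39.8 kcal/mol above the minimum at the product end of the path. The full path has a reaction energy in electronic energy between the minima at the two ends of the path at B3LYP-D3(BJ)/def2-SVP in the gas phase that comes to -38.0 kcal/mol.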